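In the step `O=[C:3]=[CH:5]Br.O=[C:2]=[CH:1]C(F)(F)F>>O=[C:3]1[C@@H:5](Br)[C:2](=O)[C@H:1]1C(F)(F)F`, which bonds change, where does the barrier of this step stand in its class, and what margin belongs to a further step of that class?

A bromine atom and a hydrogen sit on C5, which is doubly bonded to the ketene carbon C3; a trifluoromethyl group and a hydrogen sit on C1, which is doubly bonded to the ketene carbon C2. The step drawn here, read from left to right, is a [2+2] cycloaddition of two ketenes to a cyclobutane-1,3-dione. The two molecules are bromoketene, with carbons C3 and C5, and trifluoromethylketene, with carbons C2 and C1. C5-C2 forms, joining the bromine-bearing carbon to the central carbon of trifluoromethylketene. C3-C1 forms, joining the central carbon of bromoketene to the carbon that bears the trifluoromethyl group. C5-C3 drops to a single bond, and C1-C2 drops to a single bond. The product ring has four carbons, with the carbonyl carbons C3 and C2 opposite each other, and with C5 and C1 as its two stereocentres, each bearing one hydrogen.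

As its zero a barrier has the separated molecules; nothing was optimised in a solvent model: the gas-phase geometries are kept, and the energy in such a model is computed on them as they are; one level serves throughout, B3LYP-D3(BJ)/def2-SVP, and the energies are electronic. In the gas phase this step's barrier is 12.8 kcal/mol; in a conductor-like polarizable continuum model of acetonitrile it is 6.9 kcal/mol: a change of -5.9 kcal/mol. With 45 steps of this class counted, the same change of medium shifts the barrier by -4.7 kcal/mol in the median, and by -6.5 kcal/mol to -3.3 kcal/mol in eight of ten; this step, itself not counted, lies within that span. Should a further step of the class come up, the barrier in the gas phase less 4.7 kcal/mol serves as the estimate of the one in the conductor-like model of acetonitrile; that estimate has a margin of 1.8 kcal/mol, the span's greatest distance from the median; the margin is as wide as the shift scatters in the class and says nothing of a model's accuracy. Carried out on this step, the rule gives 12.8 kcal/mol less 4.7 kcal/mol, that is 8.1 kcal/mol; the calculation in the conductor-like model of acetonitrile gives 6.9 kcal/mol, and that leaves 1.2 kcal/mol, inside the margin; had nothing been taken off, 5.9 kcal/mol would lie between the two.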